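`C[Se:4]c1ccccn1.C1CC1[C:1](=[O:5])[O:2][OH:8]`

Start from the drawing. Se4 carries a methyl group and a pyridine ring, attached at the ring carbon next to the ring nitrogen, so the selenium has two carbon neighbours and no oxygen yet. The other partner is built around C1: a cyclopropane ring sits on it, O5 is double-bonded to it and O2 is single-bonded to it. O2 is joined to O8, and O8 holds H8, so the chain C1, O2, O8 ends in a hydrogen.

Written out, the step is `C[Se:4]c1ccccn1.C1CC1[C:1](=[O:5])[O:2][OH:8]>>C[Se@:4](c1ccccn1)=[O:8].C1CC1[C:1]([OH:5])=[O:2]`.

As drawn, from left to right, this step is an oxidation of a selenide to the selenoxide by a peracid.

Comparing the two sides: O8 moves from O2 onto Se4, and H8 moves from O8 onto O5. Se4-O8 forms and H8-O5 forms; O8-H8 breaks and O8-O2 breaks. That makes two bonds that form and two that break. C1-O5 drops to a single bond and O2-C1 rises to a double bond, so the two oxygens on C1 swap roles as drawn. The methyl group, the pyridine ring and the cyclopropane ring sit outside all of this: none of their bonds appear among the changes.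

Two conventions for these notes. Bond orders are Wiberg bond orders in the IAO basis. Unless something else is named, barriers are counted from the complex of the two partners and given in electronic energy, in the gas phase, at B3LYP-D3(BJ)/def2-SVP.

The atoms to watch are O8 and its neighbours Se4, O2 and H8. In the calculation, at 24% of the stretch of the path in which the bonds change, the electronic energy at B3LYP-D3(BJ)/def2-SVP in the gas phase is 12.6 kcal/mol above the complex of the two partners, with Se4-O8 at 2.38 Å (bond order 0.32), H8-O5 at 1.76 Å (0.10), O8-H8 at 0.99 Å (0.76), O8-O2 at 1.71 Å (0.64).

The path runs in one stage. Where does the transition state lie? 30% of the stretch of the path in which the bonds change lies before the transition state. How high does it stand? The climb comes out as a barrier of 12.8 kcal/mol in electronic energy above the complex of the two partners at B3LYP-D3(BJ)/def2-SVP in the gas phase. Beside it stands a barrier of 21.1 kcal/mol in electronic energy above the complex of the two partners at ωB97M-V/def2-TZVP//B3LYP-D3(BJ)/def2-SVP in the gas phase.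

Is the transition state early or late? Early or late is judged here by the bond orders: on average the four forming and breaking bonds have come 22% of their way at the transition state (early under 40%, late over 60%), which makes it early; the place on the way, in per cent of the stretch, is a second measure. Which bonds have come further at that saddle point? At the transition state, Se4-O8 is further along than O8-H8, and at the transition state, H8-O5 is less advanced than O8-O2.

Do the bonds change together or one after the other? Along the path O8-O2 changes before O8-H8, and along the path H8-O5 lags behind Se4-O8. Along the path H8-O5 and O8-H8 change together. Where along the stretch does each of the four reach its midpoint? O8-O2 is half changed at 37% of the stretch of the path in which the bonds change, and Se4-O8 is half changed at 45% of that stretch. For the two bonds at H8, H8-O5 is half changed at 91% of that stretch, and O8-H8 is half changed at 92% of that stretch.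

Then O8-O2 and O8-H8 are the bonds to look at: at 51% of the stretch of the path in which the bonds change, the electronic energy at B3LYP-D3(BJ)/def2-SVP in the gas phase is 10.2 kcal/mol above the complex of the two partners, with Se4-O8 at 2.10 Å (bond order 0.63), H8-O5 at 1.70 Å (0.14), O8-H8 at 1.01 Å (0.72), O8-O2 at 2.00 Å (0.32).

The point at 51% of that stretch is not the path's end: its energy stands 46.4 kcal/mol above the minimum at the product end of the path. The step has a reaction energy that comes to -36.2 kcal/mol in electronic energy between the minima at the two ends of the path at B3LYP-D3(BJ)/def2-SVP in the gas phase.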